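In `[H]/[N:3]=[C:4]1/CC1(C)C.O=[CH:7][NH2:1]>>CC1(C)C[CH:4]1[NH2:3].O=[C:7]=[NH:1]`, a methylene carbon and a carbon bearing two methyl groups flank the imine carbon C4 in a three-membered ring, and a formyl hydrogen and an amino group sit on the amide carbon C7. Sorted by what happens to the bonds, this step stands with steps that start from two molecules, from a public data set, recomputed alike, in which likewise a carbon-hydrogen bond forms, a hydrogen-nitrogen bond forms, a carbon-hydrogen bond breaks, a hydrogen-nitrogen bond breaks, a carbon-nitrogen single bond becomes a double bond and a carbon-nitrogen double bond becomes a single bond. Membership goes by the changing bonds and by which of them share an atom, not by what else the molecules bear; the largest member has 9 non-hydrogen atoms. N3 carries one hydrogen beside its double bond to C4. C7 carries, besides H7 and N1, a double bond to oxygen, and N1 carries H1 and one further hydrogen. The imine takes up two hydrogens from the formamide. H7 passes from carbon to carbon: C7-H7 breaks and C4-H7 forms. H1 passes from nitrogen to nitrogen: N1-H1 breaks and N3-H1 forms. C4-N3 drops to a single bond, and N1-C7 rises to a double bond. At the saddle point of this step, C4, H7, C7, N1, H1 and N3 form a ring of six atoms. The new bonds give two products: a cyclopropylamine, in which C4 now bears the former H7 and N3 is an amino nitrogen bearing the former H1, and isocyanic acid, in which C7 is doubly bonded to oxygen and to N1. Counted from the separated molecules: electronic energies, gas phase, geometries from B3LYP-D3(BJ)/def2-SVP throughout. Between B3LYP/def2-SVP and B3LYP-D3(BJ)/def2-SVP this step's barrier moves by -5.2 kcal/mol: from 30.9 kcal/mol to 25.7 kcal/mol. For that change the class's median is -5.6 kcal/mol over 33 steps computed alike; eight of ten lie between -6.7 kcal/mol and -4.8 kcal/mol; this step lies inside that span. To estimate the barrier at B3LYP-D3(BJ)/def2-SVP of a next step computed alike, take its barrier at B3LYP/def2-SVP, add the median of the class and keep 1.1 kcal/mol as allowance; eight of ten or more of the counted steps lay inside. Taken as it is, this step's barrier at B3LYP/def2-SVP misses the one at B3LYP-D3(BJ)/def2-SVP by 5.2 kcal/mol; adding the median gives 25.3 kcal/mol and leaves 0.4 kcal/mol: within the allowance. This step belongs to the 33 steps counted.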